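In `[H]/N=C(\N)[CH:2]=O` the carbon C2 carries three things: a doubly bonded oxygen, the hydrogen H2, and the carbon of an amidine group, which itself holds an imine nitrogen and an amino nitrogen. The partner `C[CH:5]=[CH2:8]` is an alkene whose terminal methylene carbon is C8, while C5 bears a methyl group and one hydrogen. The product `[H]/N=C(\N)[C:2](=O)[CH2:8][CH2:5]C` shows what the step has to accomplish. C2-H2 breaks. C8-C2 forms, joining the carbonyl carbon to the methylene end. C5-H2 forms, placing the hydrogen on the carbon next to the methyl group. C8-C5 drops to a single bond. At the saddle point the reacting atoms C2, H2, C5 and C8 form a ring of four atoms.

The saddle point and the minima on both sides were optimised at B3LYP-D3(BJ)/def2-SVP, and each further level is a single point on those structures. Two questions remain open for this case. By how much does the barrier differ when the dispersion term is left out, and by how much when the energy is taken at ωB97M-V/def2-TZVP?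

A convention comes before any energy: energies are given in electronic energy at B3LYP-D3(BJ)/def2-SVP in the gas phase, unless something else is named, and a barrier is counted from the separated molecules. On the dispersion term, the calculation finds that at B3LYP-D3(BJ)/def2-SVP, in electronic energy, the D3(BJ) dispersion term lowers the barrier, counted from the separated molecules, by 5.7 kcal/mol. For the other level, in electronic energy in the gas phase, the change from B3LYP-D3(BJ)/def2-SVP to ωB97M-V/def2-TZVP//B3LYP-D3(BJ)/def2-SVP raises the barrier, counted from the separated molecules, by 1.5 kcal/mol.

With the shifts told, the barriers themselves can be set side by side: keeping the structures of the saddle point and of the minima on both sides as B3LYP-D3(BJ)/def2-SVP gave them, the barrier in electronic energy above the separated molecules in the gas phase is 40.7 kcal/mol at B3LYP-D3(BJ)/def2-SVP, 46.3 kcal/mol at B3LYP/def2-SVP and 42.2 kcal/mol at ωB97M-V/def2-TZVP.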